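What has to happen to the bonds in this step, and what barrier does it have?

In `N[C:9](N)=[NH:3].[H]/N=N/[C:7](=[C:4]=O)[NH2:1]>>[H]/N=N/[C:7]([C:4](=O)[C:9](N)(N)[NH2:3])=[N:1]\[H]`, C9-C4 and N3-H1 are the bonds to be made, and N1-H1 is the bond to be broken. The steps classed with this one are steps that start from two molecules, taken from a public data set and computed anew; they share one pattern of bonds with it: a carbon-carbon bond forms, a hydrogen-nitrogen bond forms, a hydrogen-nitrogen bond breaks, a carbon-nitrogen single bond becomes a double bond, a carbon-carbon double bond becomes a single bond and a carbon-nitrogen double bond becomes a single bond. Of a structure only the changing bonds, and which of them have an atom in common, decide on membership; 10 non-hydrogen atoms is the largest member's size.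

Let us begin with the two molecules. Guanidine has a central carbon, C9, which carries two amino groups and a double bond to N3, and N3 bears one hydrogen. The partner is a ketene: C4 has a double bond to oxygen on one side and a double bond to C7 on the other. C7 carries two nitrogen substituents. One is the amino group on N1, and H1 is one of the two hydrogens of that group. The other is a diazenyl group, a nitrogen-nitrogen double bond that ends in a hydrogen.

Now the changes. C9-C4 forms between the central carbon of guanidine and the middle carbon of the ketene, and C9-N3 drops to a single bond. N1-H1 breaks, and H1 goes to N3 in the new bond N3-H1. C4-C7 drops to a single bond, and C7-N1 rises to a double bond. At the saddle point the reacting atoms C9, C4, C7, N1, H1 and N3 form a ring of six atoms. In the product C4 is a ketone carbon lying between C7 and C9, C9 bears three amino groups, and N1 is an imine nitrogen with one hydrogen.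

Geometries from B3LYP-D3(BJ)/def2-SVP; on them electronic energies in the gas phase, barriers from the separated molecules. This step's barrier is 26.3 kcal/mol at B3LYP/def2-SVP and 18.5 kcal/mol at B3LYP-D3(BJ)/def2-SVP: it moves by -7.8 kcal/mol. Over 34 steps of the class, computed alike, that change has a median of -7.0 kcal/mol; its middle eight tenths run from -7.8 kcal/mol to -5.3 kcal/mol: this step lies at the lower edge of that span. The barrier at B3LYP-D3(BJ)/def2-SVP of a next step computed alike is estimated by its barrier at B3LYP/def2-SVP with the class's median added, give or take 1.7 kcal/mol: eight of ten or more of the counted steps lay inside. Taken as it is, this step's barrier at B3LYP/def2-SVP misses the one at B3LYP-D3(BJ)/def2-SVP by 7.8 kcal/mol; adding the median gives 19.3 kcal/mol and leaves 0.8 kcal/mol: within the allowance. This step is one of the 34 steps counted.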